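What happens at the reacting atoms when this ylide meets this nitrile, and how high is the barrier?

Read the groups at the reacting atoms off the drawing: `[CH:8]#[N+:9][CH2-:3].Fc1cc(F)cc([C:6]#[N:1])c1>>Fc1cc(F)cc([C:6]2=[N:1][CH2:3][N:9]=[CH:8]2)c1`. As drawn, from left to right, this step is a 1,3-dipolar cycloaddition of a nitrile ylide to a cyano group.

Take the ylide, `[CH:8]#[N+:9][CH2-:3]`, from one end to the other. C8 carries one hydrogen and is joined by a triple bond to N9, which bears the formal positive charge. N9 is bonded to C3, a methylene end with the formal negative charge. In the nitrile, `Fc1cc(F)cc([C:6]#[N:1])c1`, the cyano carbon C6 is attached to a benzene ring with two fluorine atoms, both meta to the cyano group, and the cyano nitrogen N1 is terminal. Two bonds form: C8-C6 joins the hydrogen-bearing carbon of the ylide to the cyano carbon, and C3-N1 joins the methylene end to the cyano nitrogen. C6-N1 is a triple bond in the nitrile and a double bond in the product, `Fc1cc(F)cc([C:6]2=[N:1][CH2:3][N:9]=[CH:8]2)c1`, and the ylide's C8-N9 likewise goes from triple to double. That product is a five-membered ring with no formal charges, in which the methylene carbon C3 stands between two nitrogen atoms and the difluorophenyl ring sits on C6.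

No structure was relaxed in a solvent model: each such model acts on the gas-phase geometries as they are; as its zero a barrier has the separated molecules; all barriers rest on electronic energies from B3LYP-D3(BJ)/def2-SVP. This step has a barrier of 5.2 kcal/mol in the gas phase and one of 7.5 kcal/mol in a conductor-like polarizable continuum model of acetonitrile, a shift of +2.3 kcal/mol with the change of medium. Taking the 34 counted steps of the class together, eight of ten shifts lie from +0.4 kcal/mol to +3.8 kcal/mol, around a median of +2.0 kcal/mol; this step is one of the counted; it lies within that span. When a further step of the class is taken up, its barrier in the gas phase plus 2.0 kcal/mol stands for the one in the conductor-like model of acetonitrile, the margin being 1.8 kcal/mol, the span's greatest distance from the median; such a margin leaves the continuum model's own error aside; the margin of this class is larger than half of its median shift (1.8 kcal/mol against 2.0 kcal/mol): in eight of ten counted steps the barrier shifts the same way, by +0.4 kcal/mol at one end and +3.8 kcal/mol at the other, so the class gives the direction and not the size. Worked through for this step, 5.2 kcal/mol plus 2.0 kcal/mol equals 7.2 kcal/mol; in the conductor-like model of acetonitrile the calculation finds 7.5 kcal/mol, a distance of 0.3 kcal/mol, inside the margin; had nothing been added, 2.3 kcal/mol would lie between the two.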